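What did the forecaster think on seeing `C[C:7](=O)[C@H:2](O)[CH:1]=[C:8]=O` beside `CC(=O)C(=O)/C=C\O`? The forecaster pictured a shift of the acetyl group from one end of a three-carbon unit to the other.

What do the drawn structures show? In the reactant the acetyl carbon C7 is bonded to C2, the carbon that bears the hydroxyl group. C2 is bonded to C1, and C1 is joined by a double bond to the ketene carbon C8. Between reactant and product C7-C2 breaks and C8-C7 forms. C8-C1 drops to a single bond, and C2-C1 rises to a double bond. The four reacting atoms C7, C2, C1 and C8 make a ring of four at the saddle point. The labelled reaction is `C[C:7](=O)[C@H:2](O)[CH:1]=[C:8]=O>>C[C:7](=O)[C:8](=O)/[CH:1]=[CH:2]\O`.

What did the forecaster think would help the shift? The forecaster reasoned that C8 would readily accept a carbon nucleophile. It reasoned that the hydroxyl group would steady the character developing on C2 as the acetyl group leaves. It thought that C7 could carry some positive, acylium-like character with the support of its own carbonyl oxygen.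

What would stand against it? The forecaster argued that a cyclic arrangement of four atoms should cost energy. It reasoned that a migration of carbon on one side of the three-carbon unit should be electronically disfavoured. The forecaster concluded that the barrier should be far from trivial even though it expected the product to be the stabler side.

What geometry was expected? The forecaster pictured the acetyl group bridging C2 and C8 with both carbon-carbon contacts stretched. It expected the forming contact to be slightly the shorter of the two. The forecaster judged that the reorganisation of the bonds should be even enough for a central transition state.

What does the saddle point look like in the calculation? It shows 2.18 Å for C7-C2 and 2.01 Å for C8-C7 at the transition state. On the meaning of the next numbers: the charges are IAO charges and the bond orders are of Wiberg's kind, in the IAO basis, at B3LYP-D3(BJ)/def2-SVP on the data set's geometries. The calculation gives a bond order of 0.31 for C7-C2 at the transition state and a bond order of 0.39 for C8-C7. The two bonds of the carbon backbone come out with a bond order of 1.47 for C8-C1 and a bond order of 1.18 for C2-C1. On how far each has changed: C7-C2 stands at 67% of its change in bond order, and C8-C7 stands at 41% of its change in bond order. The charges show C7 with a charge of 0.26 e, C8 with a charge of 0.35 e and C2 with a charge of 0.18 e.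

How high is the barrier? A word on the convention comes before the answer: what follows is electronic energy at B3LYP-D3/TZVP in the gas phase wherever nothing else is named, with each barrier counted from the reactant as the data set optimised it on its own. The RGD1 data set reports no path followed from this saddle point at a DFT level; it assigned the saddle point to this reaction with a trained classifier; the energies, at B3LYP-D3/TZVP, are the set's own, and the bond orders and charges are ours, at B3LYP-D3(BJ)/def2-SVP on the set's geometries. The data set lists this step in the opposite direction: the side told here as the reactant is the one that it lists as the product, and the barrier told here is counted from the data set's own energies of the saddle point and of that side. The calculation gives a barrier of 55.7 kcal/mol in electronic energy at B3LYP-D3/TZVP in the gas phase (above the reactant as the data set optimised it on its own).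

Where does the product lie? The calculation gives a reaction energy of -16.8 kcal/mol in electronic energy at B3LYP-D3/TZVP in the gas phase (between the molecules of the two sides, each as the data set optimised it on its own). For the way back it gives a reverse barrier in electronic energy at B3LYP-D3/TZVP in the gas phase (above the product as the data set optimised it on its own) that comes to 72.5 kcal/mol.

What became of the forecast, item by item? On the breaking bond: the blind forecast of 2.20 Å for C7-C2 at the transition state came out 0.02 Å too long, which counts as a hit. On the forming bond: the forecast of 2.15 Å for C8-C7 came out 0.14 Å too long, which counts as a hit. On the place of the transition state: the blind forecast that the transition state would be central holds: the transition state is central. On the height of the barrier: the blind forecast of 31.0 kcal/mol for the barrier in electronic energy at B3LYP-D3/TZVP in the gas phase (above the reactant as the data set optimised it on its own) came out 24.7 kcal/mol too low.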